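Here is the step on the board today: `CC(C)(C)[C@@H:1]([CH2:2][N+](=O)[O-])[O:4][CH:6]=[O:8]>>CC(C)(C)/[CH:1]=[CH:2]\[N+](=O)[O-].[O:4]=[CH:6][OH:8]`. What strikes you on seeing it? The forecaster pictured a ring of six atoms through which H2 would pass to O8. The step drawn here, read from left to right, is an ester pyrolysis (syn elimination of an acid from a carboxylic or carbonic ester).

Read the drawing with me. C1 carries the tert-butyl group and the ester oxygen O4, and its neighbour C2 carries the nitro group and H2. O4 is joined to C6, the formate carbon, and O8 is the carbonyl oxygen on C6. On the right you see a nitroalkene and formic acid, so H2-O8 forms, H2-C2 breaks, C1-O4 breaks, C2-C1 and O4-C6 each rise to a double bond, and C6-O8 drops to a single bond.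

What would the nitro group do? The forecaster reasoned that it would make H2 acidic. And the energy? The forecaster assumed that an unassisted elimination of this cyclic kind in the gas phase would be costly in itself. It argued that the carbonyl oxygen would be a weak base. The forecaster guessed a barrier pulled down by the acidifying nitro group.

What about the bonds at the saddle point? The carbon-oxygen bond should be stretched beyond its normal length yet remain unbroken. The forecaster expected hydrogen transfer to be advanced at that point. The forecaster concluded that the transition state would sit between reactant and product, and it judged that central.

Now you can open the calculation, beginning with the carbon-oxygen bond. The optimised path takes it from a C1-O4 distance of 1.44 Å at the reactant end of the path to a C1-O4 distance of 1.86 Å at the transition state. The forecast of 2.05 Å for C1-O4 is 0.19 Å longer than the calculated value.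

Next, keep your eye on H2. On the carbon side you have an H2-C2 distance of 1.10 Å at the reactant end of the path and then an H2-C2 distance of 1.51 Å at the transition state. On the oxygen side the path ends at an H2-O8 distance of 0.97 Å at the product end of the path, and the saddle point has an H2-O8 distance of 1.14 Å at the transition state. The forecast of 1.25 Å for H2-O8 is 0.11 Å longer than the calculated value.

How far has each bond come? For that you need a scale: the bond orders are of Wiberg's kind, in the IAO basis and the charges are IAO charges, at B3LYP-D3(BJ)/def2-SVP. H2-O8 stands at 62% of its change in bond order at the transition state, H2-C2 stands at 66% of its change in bond order, and C1-O4 stands at 50% of its change in bond order. Around the ring you also find a bond order of 1.25 for C2-C1, a bond order of 1.50 for O4-C6 and a bond order of 1.41 for C6-O8. At the transition state, H2-C2 is further along than C1-O4, and at the transition state, H2-C2 and H2-O8 are about equally far along. The three forming and breaking bonds have made 59% of their change in bond order on average at the transition state. The blind forecast that the transition state would be central holds: this is a central transition state.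

What about the charge on the travelling hydrogen? The calculation has a charge of 0.18 e on H2 at the reactant end of the path and then a charge of 0.30 e on H2 at the transition state. Its carbon shows a charge of -0.20 e on C2 at the reactant end of the path and then a charge of -0.32 e on C2 at the transition state.

The path runs in one stage. Now for the energy: here the level is ωB97M-V/def2-TZVP//B3LYP-D3(BJ)/def2-SVP in the gas phase, energies are told in electronic energy and a barrier is measured from the minimum at the reactant end of the path, save where something else is named. The step as a whole carries a reaction energy that comes to 19.7 kcal/mol in electronic energy between the minima at the two ends of the path at ωB97M-V/def2-TZVP//B3LYP-D3(BJ)/def2-SVP in the gas phase. And how high is the pass? The climb comes out as a barrier of 49.0 kcal/mol in electronic energy above the minimum at the reactant end of the path at ωB97M-V/def2-TZVP//B3LYP-D3(BJ)/def2-SVP in the gas phase. The blind forecast of 38.0 kcal/mol for the barrier in electronic energy above the minimum at the reactant end of the path at ωB97M-V/def2-TZVP//B3LYP-D3(BJ)/def2-SVP in the gas phase lies 11.0 kcal/mol under the calculated value.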